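Let us put the step on the board: `[Cl:5][c:2]1c(Cl)c(nc(N2CCN(CC2)C)n1)NC1CCCC1.Fc1cc[c:6]([O-:4])cc1>>c1(F)cc[c:6]([O:4][c:2]2nc(nc(NC3CCCC3)c2Cl)N2CCN(CC2)C)cc1.[Cl-:5]`.

At first sight the forecaster thought that chloride was a fairly good leaving group on a ring that was not strongly activated, and that no stable addition intermediate should appear. It reasoned that the step should be a single displacement, with chloride departure coupled to oxygen attack. The forecaster argued that the ring nitrogens should stabilise the developing negative charge, and that the neighbouring chlorine should help a little. Against this, the piperazinyl and cyclopentylamino groups would donate strongly into the ring and would make it much less electrophilic. The forecaster judged the phenoxide to be a delocalised and moderately weak nucleophile.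

The forecaster expected a strong attraction between the partners in the gas phase, with the phenoxide oxygen in contact with the amino hydrogen; it reasoned that the oxygen would give up this contact on reaching C2. The forecaster concluded that the deactivated ring and the lost contact would push the barrier upward.

For the transition state the forecaster pictured a compressed addition structure. The forming carbon-oxygen bond should be well developed but clearly longer than a normal single bond. The forecaster reasoned that the carbon-chlorine bond should be stretched beyond its usual aryl value because the ring could not hold much extra charge.

Back at the drawing, we see that O4 carries the formal negative charge of the 4-fluorophenoxide and that Cl5 stands on C2 of the substrate. As drawn, C2-O4 forms and C2-Cl5 breaks.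

The step is an attack of an anionic nucleophile at a halogen-bearing aromatic carbon.

The energies and coordinates were produced by OrbMol v2, which is a neural network potential.

Throughout, gas-phase electronic energy is meant, measured from the complex of both partners.

For the overall step we write down a -33.5 kcal/mol reaction energy between the minima at either end, the products staying together as one complex. Now the climb. Our step has a barrier that comes to 7.3 kcal/mol. The blind guess of 19.0 kcal/mol for the barrier came out 11.7 kcal/mol too high. The barrier is counted from a single conformer and arrangement of the partners, and a lower one is not ruled out.

Next we look inside the saddle point. GFN2-xTB provided both the charges and the Wiberg bond orders. There we read a C2-O4 bond order of 0.41 in the transition state, a C2-Cl5 bond order of 0.90 and a C6-O4 bond order of 1.22. Between the partners, the 4-fluorophenoxide has given up electron density at the saddle point, and the substrate has taken up electron density at the transition state.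

Now we come to the lengths. On the oxygen side, the product has C2-O4 at 1.37 Å at the path's end, next to C2-O4 measuring 1.85 Å in the transition structure. The guess of 1.87 Å for C2-O4 turned out 0.02 Å too long.

On the chlorine side, the reactant gives C2-Cl5 at 1.73 Å at the path's start, set beside C2-Cl5 measuring 1.78 Å at the saddle. The guess of 2.12 Å for C2-Cl5 turned out 0.34 Å too long. The potential was trained to match ωB97M-V/def2-TZVPD. A correction fitted to DFT on related steps lowered the energy of the saddle point by three tenths of a kcal/mol.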